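I start with what hangs on the atoms that will react, and the drawing gives that directly: `C[N-:4][N+:5]#[C:7]C(F)(F)F.N#C[C:2](C#N)=[CH2:6]>>C[N:4]1[N:5]=[C:7](C(F)(F)F)[C:2](C#N)(C#N)[CH2:6]1`. The step drawn here, read from left to right, is a 1,3-dipolar cycloaddition of a nitrile imine to an alkene. The left side holds two molecules. One, `C[N-:4][N+:5]#[C:7]C(F)(F)F`, has the three-atom chain N4, N5, C7, with a formal minus charge on N4 and a formal plus charge on N5. A methyl group sits on N4 and a trifluoromethyl group sits on C7, while N5 in the middle carries no group at all. The other, `[CH2:6]=[C:2](C#N)C#N`, is a small alkene with two unlike ends: C2 bears two cyano groups, and C6 is a bare methylene end. Neither C7 nor C2 carries a hydrogen, and the only hydrogens on the reacting carbons are the two on C6. The right side holds one molecule, `C[N:4]1[CH2:6][C:2](C#N)(C#N)[C:7](C(F)(F)F)=[N:5]1`, a five-membered ring with both formal charges gone. Two bonds form, C7-C2 and N4-C6. The two substituted carbons, C7 and C2, end up side by side in the ring, and the methylene carbon C6 ends up on the methylated nitrogen. No bond is lost outright. C2-C6 drops to a single bond. C7-N5, a triple bond on the left, is a double bond on the right. Geometries, harmonic frequencies and energies are all computed at B3LYP-D3(BJ)/def2-SVP in the gas phase; the class is one in which two molecules become one; the two reaction energies told here are taken between the separate, relaxed molecules of the two sides, as the product side's energy less the reactant side's; each species counts as an ideal gas at 1 atm, 298.15 K. This step's reaction energy is -59.7 kcal/mol in electronic energy and -40.7 kcal/mol in free energy: a correction of +19.0 kcal/mol. +15.9 kcal/mol is the entropy term by itself: two freely moving molecules have become one, which trades translation and rotation for vibration; beside the entropy term stands +3.1 kcal/mol of zero-point energy and thermal enthalpy. Leaving the class aside and counting all 22,021 computed steps in which two molecules become one, none larger than 28 non-hydrogen atoms, +18.1 kcal/mol is the median correction, and from +16.1 kcal/mol to +19.7 kcal/mol lie four in five; for a step whose class is not counted, that gives: electronic reaction energy plus 18.1 kcal/mol, margin 2.0 kcal/mol. That count is mostly of cycloadditions, though, and a whole class of any kind can lie outside its margin, often at about 15 kcal/mol. In this class by itself 324 steps are counted: a median correction of +19.0 kcal/mol, with four in five from +18.1 kcal/mol to +20.4 kcal/mol; the step told here stands inside that range. For a further step of the class: add 19.0 kcal/mol to its electronic reaction energy to obtain the one in free energy; margin 1.4 kcal/mol (how far that range reaches from its median); neither margin says how accurate a reaction energy is at this level: each measures the spread of the correction. For this step the count of molecules alone leads to -41.6 kcal/mol, the calculation to -40.7 kcal/mol: a gap of 0.9 kcal/mol, inside the count's margin of 2.0 kcal/mol. The class's rule on this step: -59.7 kcal/mol plus 19.0 kcal/mol gives -40.7 kcal/mol, which is the computed value to the tenth; on this step the class's rule is the closer of the two.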